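`C(C)N(CCCC)c1cc([n:4][c:7]2c1n[n:1][n:3]2-[c:6]1[c:9](S(=O)([CH3:2])=O)cc(C(C)C)c[cH:8]1)C`

A triazole is fused to a pyridine, and a benzene ring sits on the triazole at N3, joined through C6. Here is the drawing: `C(C)N(CCCC)c1cc([n:4][c:7]2c1n[n:1][n:3]2-[c:6]1[c:9](S(=O)([CH3:2])=O)cc(C(C)C)c[cH:8]1)C`

The pyridine carries a methyl group and an amino group with butyl and ethyl arms, and the benzene ring carries an isopropyl group opposite C6 and a methylsulfonyl group on C9. The bond that moves is N3-C6. No bond forms or breaks: this is a turn about the bond between two aromatic rings, through the plane. Next to the axis, C7 belongs to a fused ring, N1 is bare, C9 bears a sulfonyl group and C8 bears a hydrogen. The origin of coordinates and energies is a neural network potential named OrbMol v2.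

The forecaster looked at the flanks of the moving bond and saw that no substituent on the bicycle reached toward the aryl ring, as N1 and N4 presented only lone pairs and the five-membered ring splayed outward. At the start, the forecaster reasoned, the sulfonyl group forced the rings well out of plane, while some conjugation and a weak contact between H8 and N4 resisted a fully perpendicular arrangement. The sulfonyl oxygens, meanwhile, repelled the nitrogen lone pairs. In the flat form, H8 slid past C7 toward N4, a mildly attractive contact, and the forecaster placed the real cost on the other side, where sulfur and its oxygens pressed against N1. The sulfonyl group could relieve part of this by rotating about its bond to C9, perhaps setting the methyl hydrogen H2 near N1, and by bending the ring bonds in plane. Regained conjugation helped a little too. With N1 carrying neither hydrogen nor substituent, the forecaster judged the barrier moderate rather than large.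

The angle between the two ring planes goes from about 70° in the starting form to 11° at the top of the barrier and to about 65° in the final form. The forecast of 65° for the twist at the start was about 5° too narrow. The potential was fitted to ωB97M-V with def2-TZVPD. At the top of the barrier C7 faces C8 and N1 faces C9. At the top of the barrier the torsion C7-N3-C6-C9 comes to 169°. Where C7 passes C8, N4···H8 closes to 2.14 Å at the top of the barrier, and where N1 passes C9, N1···H2 closes to 2.27 Å at the top of the barrier. N3-C6 is 1.42 Å at all three points. The angle C7-N3-C6 passes from 130° through 131° at the top of the barrier to 128°. The scale is gas-phase electronic energy, from the first minimum. Going from the starting form to the final form, the molecule climbs an 8.0 kcal/mol barrier. One initial conformer stands behind the barrier. The guess of 8.0 kcal/mol for the barrier met the computed value. The end lies at 0.1 kcal/mol against the start, which counts as level. The passage with C7 facing C9 was not computed.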